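`[RhH:1]<-1(<-[CH:3](=[CH2:4]1)[C@H](N)CCC(=O)N1CCC[C@@H](C1)C(=O)OC)(<-[C-]#[O+])(<-[P:5](C1CCCCC1)(C1CCCCC1)C1CCCCC1)<-[C-:2]#[O+]`

A: Both sides of this step keep the tail on C3: a carbon bearing an amino group, a methylene chain, an amide carbonyl, and an amide nitrogen that belongs to a piperidine ring with a methyl ester on one of its ring carbons.

B: The stereocentres in that tail come through untouched as well. Here is the whole step: `[RhH:1]<-1(<-[CH:3](=[CH2:4]1)[C@H](N)CCC(=O)N1CCC[C@@H](C1)C(=O)OC)(<-[C-]#[O+])(<-[P:5](C1CCCCC1)(C1CCCCC1)C1CCCCC1)<-[C-:2]#[O+]>>[Rh:1](<-[P:5](C1CCCCC1)(C1CCCCC1)C1CCCCC1)(<-[C-:2]#[O+])([C@H:3]([C@H](N)CCC(N1C[C@H](CCC1)C(OC)=O)=O)[CH3:4])<-[C-]#[O+]`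

A: Behind both energies and geometries stands the neural network potential OrbMol v2.

B: First, how to read the metal. An arrow shows a ligand atom that lends electrons to the metal, and neighbouring carbons with arrows are held side-on as one unit. At the start Rh1 holds tricyclohexylphosphine and two carbon monoxide ligands.

A: Rh1 also holds H1 directly, and C3 and C4 sit on it together as the alkene end of the tail.

B: What happens here is an insertion of an alkene into a rhodium-hydrogen bond that gives the branched alkyl.

A: Which of the alkene carbons takes the hydrogen, and what lets go?

B: By the drawing, C4-H1 forms, and Rh1-H1 and Rh1-C4 break. On the far side, C3 holds Rh1 and the tail, while C4 and H1 belong to a new methyl group.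

A: The drawing leaves the orientation open. How does the alkene lie against the hydrogen at the start?

B: The alkene starts turned across the bond from Rh1 to H1 and must line up on the way.

A: And do other placements of the ligands around Rh1 enter this picture?

B: Forms with the ligands rearranged were not computed.

A: On to the shape. What does the hydrogen do to its bond with the metal?

B: Before the step Rh1-H1 is 1.56 Å, at the saddle point 1.62 Å. At the saddle point the angle C3-Rh1-H1 comes to 76°.

A: How far along is the new bond, and where is the metal relative to the alkene carbons?

B: C4-H1 is 1.61 Å in the transition state and 1.09 Å after the step. Rh1-C4 is 2.26 Å in the transition structure. At the saddle point Rh1-C3 reads 2.16 Å.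

A: What happens between the alkene carbons themselves?

B: C3-C4 passes from 1.39 Å before the step to 1.42 Å at the saddle point and to 1.53 Å after the step.

A: Do the ligands that stay on Rh1 take part?

B: Rh1-P5 passes from 2.43 Å before the step to 2.36 Å at the saddle point. Rh1-C2 runs from 1.92 Å before the step to 1.95 Å at the transition state.

A: Then the energies. OrbMol v2 aims to copy ωB97M-V/def2-TZVPD; a small network trained at that level on like steps corrected the electronic energies.

B: Zero-point energy is missing from the electronic energies, and a hydrogen moves in this step.

A: The zero is the starting minimum, in gas-phase electronic energy.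

B: The step takes a climb of 14.1 kcal/mol to the saddle point.

A: One starting conformer underlies the barrier.

B: The step ends 6.6 kcal/mol below its start. From there, the alkyl faces a return barrier of 20.7 kcal/mol.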